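On the board we have the two reactants as drawn: an azide, three nitrogens in a row, carrying a cyanomethyl group on one end, and a cis enol ether with a methoxy group and a methyl group across its double bond. The whole change is `N#CC[N:1]=[N+:3]=[N-:8].CO/[CH:2]=[CH:7]\C>>CO[C@H:2]1[N:8]=[N:3][N:1](CC#N)[C@H:7]1C`. Two bonds form, N1-C7 and N8-C2, and a five-membered ring closes. For the numbers at that side, at the reactant end of the path the two partners lie side by side in one complex.

In the order reactant end of the path, transition state, product end, the bonds that change have these Wiberg orders (IAO basis, at B3LYP-D3(BJ)/def2-SVP): N1-C7 0.00, 0.31, 0.95; N8-C2 0.00, 0.34, 0.95; N1-N3 1.52, 1.38, 1.14; C7-C2 1.85, 1.46, 0.96; N3-N8 2.32, 2.08, 1.81.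

N8 is the free terminal nitrogen of the azide, and C2 is the alkene carbon that bears the methoxy group. The transition state has a single imaginary frequency of 381i cm-1; of the stretching of the two forming bonds in that mode N8-C2 makes up the largest share, 56%.

The IAO charges on the labelled atoms, at B3LYP-D3(BJ)/def2-SVP, in e, again at the reactant end of the path, the transition state and the product end: N1 -0.29, -0.23, -0.11; N3 0.34, 0.17, -0.02; N8 -0.17, -0.19, -0.21; C7 -0.19, -0.11, -0.03; C2 0.04, 0.05, 0.16.

N3 is the central nitrogen of the azide, the one drawn with the formal positive charge, with N1 on one side and N8 on the other. In the calculation the largest shift toward negative charge among the labelled atoms on the way to the transition state is N3's: 0.17 e. The larger part of the shift in charge on the labelled atoms takes place after the transition state.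

In the drawn product N3 sits in the ring between its two nitrogen neighbours, with a double bond to N8 and a single bond to N1, and its formal charge is gone. The Wiberg orders of an atom's own changing bonds, summed at the reactant end of the path, then at the transition state, then at the product end: N3 (N1-N3 and N3-N8): 3.84, 3.46, 2.95, with a value at the transition state that is neither its lowest nor its highest by as much as 0.10.

For the azide and the enol ether meeting at these four atoms, we get a barrier in electronic energy above the separated molecules at ωB97M-V/def2-TZVP//B3LYP-D3(BJ)/def2-SVP in the gas phase that comes to 19.7 kcal/mol.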